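In `C[C:1]([CH3:9])=[C:4]([NH2:3])[OH:2]` the carbon C4 carries both the hydroxyl oxygen O2 and the amino nitrogen N3, and it is joined by a double bond to C1. C1 in turn bears two methyl groups; one of them is C9, with the hydrogen H9 that takes part. The labelled equation is `C[C:1](=[C:4]([OH:2])[NH2:3])[CH3:9]>>C[C:1]([C-:4]=[NH2+:3])=[CH2:9].[OH2:2]`. On the product side stand water, `O`, and the fragment `[CH2:9]=[C:1](C)[C-:4]=[NH2+:3]`, drawn with a negative formal charge on C4 and a positive one on N3.

Reading the two sides against each other gives the list of events. The bond C4-O2 breaks and the bond C9-H9 breaks, while O2-H9 forms, so the hydroxyl group leaves as water with a hydrogen taken from the methyl group. In the drawing, C4-C1 drops to a single bond, C9-C1 rises to a double bond, and C4-N3 rises to a double bond. At the saddle point, five of the six named atoms form a ring, and one of the changing bonds lies outside it.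

The saddle point and the minima on both sides were optimised at B3LYP-D3(BJ)/def2-SVP in the gas phase; every other level enters as a single point on those structures. Two questions are then open. How high is the barrier for this loss of water? By how much does the number differ from one level to another?

A convention has to be fixed beforehand: what follows is electronic energy at B3LYP-D3(BJ)/def2-SVP in the gas phase wherever nothing else is named, with each barrier counted from the minimum at the reactant end of the path.

For the barrier itself, keeping the structures of the saddle point and of the minima on both sides as B3LYP-D3(BJ)/def2-SVP gave them, the barrier in electronic energy above the minimum at the reactant end of the path in the gas phase is 77.1 kcal/mol at B3LYP-D3(BJ)/def2-SVP, 77.5 kcal/mol at B3LYP/def2-SVP and 82.2 kcal/mol at M06-2X/def2-TZVP.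

The reaction energies belong in a paragraph of their own. The geometry's own level yields a reaction energy of 40.8 kcal/mol in electronic energy between the minima at the two ends of the path at B3LYP-D3(BJ)/def2-SVP in the gas phase. The single points come next, with a reaction energy of 40.6 kcal/mol in electronic energy between the minima at the two ends of the path at B3LYP/def2-SVP//B3LYP-D3(BJ)/def2-SVP in the gas phase. The third value is a reaction energy of 41.3 kcal/mol in electronic energy between the minima at the two ends of the path at M06-2X/def2-TZVP//B3LYP-D3(BJ)/def2-SVP in the gas phase.

There remain the shifts of the barrier against the level of the geometry, taken in the same order. As computed, going from B3LYP-D3(BJ)/def2-SVP to B3LYP/def2-SVP//B3LYP-D3(BJ)/def2-SVP, in electronic energy in the gas phase, moves the barrier, counted from the minimum at the reactant end of the path, by 0.4 kcal/mol, which counts as about the same. For the third level, going from B3LYP-D3(BJ)/def2-SVP to M06-2X/def2-TZVP//B3LYP-D3(BJ)/def2-SVP, in electronic energy in the gas phase, raises the barrier, counted from the minimum at the reactant end of the path, by 5.1 kcal/mol.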